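`C[C:2](C)=[CH2:1].C[C:5](=[O:9])[O:3][OH:4]>>C[C:2]1(C)[CH2:1][O:4]1.C[C:5]([OH:9])=[O:3]`

`C[C:2](Br)=[CH2:1].C[C:5](=[O:9])[O:3][OH:4]>>C[C@:2]1(Br)[CH2:1][O:4]1.C[C:5]([OH:9])=[O:3]`

As drawn, from left to right, either reaction is an epoxidation of an alkene by a peracid (the Prilezhaev reaction).

Both reactions use the same oxidant, peracetic acid, in which the carbonyl carbon C5 carries O9 and is joined through O3 to O4, and O4 bears H4. In both, the alkene has a methylene end, C1, double-bonded to C2. The same bonds change in the two members. C1-O4 and C2-O4 form, O4-O3 and O4-H4 break, and H4-O9 forms. C1-C2 drops to a single bond. O3-C5 rises to a double bond, and C5-O9 drops to a single bond. The one group that is changed sits directly on C2, a reacting atom that gains a bond to O4. In the methyl member, C2 carries two methyl groups; in the bromo member, one of these is replaced by a bromine atom. The products are an epoxide, a three-membered ring of two carbons and one oxygen, and acetic acid. The epoxide ring holds C1, C2 and O4, and the changed group stays on C2.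

The barriers are given at B3LYP-D3(BJ)/def2-SVP, in the gas phase, all of them; at 1.0 kcal/mol or less a gap counts as too close to call; one set of geometries, from B3LYP-D3(BJ)/def2-SVP, serves both kinds of energy, and the harmonic frequencies come from there too; a barrier means, for both members, the height above the separated molecules; for the free energies every molecule counts as an ideal gas at 1 atm and 298.15 K; two freely moving molecules have become one body at the saddle point, which trades translation and rotation for vibration, and the free energy counts this trade where the electronic energy does not.

The methyl member's barrier stands at 10.9 kcal/mol and the bromo member's at 15.0 kcal/mol in electronic energy, a gap of 4.1 kcal/mol with the methyl member as the lower.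

The methyl member comes to a barrier of 20.7 kcal/mol in free energy, the bromo member to one of 25.5 kcal/mol; between the two lies a gap of 4.8 kcal/mol, the methyl member being the lower.

Between electronic energy and free energy the two barriers move by +9.8 kcal/mol (the methyl member) and +10.5 kcal/mol (the bromo member); the gap, the bromo member's barrier less the methyl member's, goes from +4.1 kcal/mol to +4.8 kcal/mol: a move of 0.7 kcal/mol.

Across 551 counted pairs of 404 reactions in this class, the sizes of the moves have these medians: 10.9 kcal/mol for a barrier, 0.3 kcal/mol for a gap; for eight of ten gaps the move is 0.8 kcal/mol or less; among the 390 pairs with a called gap in electronic energy the order is the same in free energy for 361, the other way round for none and too close to call for 29; this pair is among those counted.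

As for a further pair of this class, the gap in electronic energy carries over to free energy as it is, within 0.8 kcal/mol in eight cases of ten; against a gap's 0.3 kcal/mol, a barrier's own median move is 10.9 kcal/mol: twice as much or more; what is counted is what the change of the kind of energy does to a pair's gap, not the error of the harmonic treatment.

With 0.7 kcal/mol, the move of this pair's gap lies within the allowance of 0.8 kcal/mol; and the order stands: the lower barrier is the methyl member's in electronic energy and in free energy.

How often such an estimate holds was counted on some computed cases of the class; for further cases it may hold less often.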